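`C[C@@H:7]1[C:2](Cl)=[CH:8][CH2:1][S:3]1(=O)=O>>C/[CH:7]=[C:2](/Cl)[CH:8]=[CH2:1].O=[S:3]=O`

`C[C@H:7]1[C:2](F)=[CH:8][CH2:1][S:3]1(=O)=O>>C/[CH:7]=[C:2](/F)[CH:8]=[CH2:1].O=[S:3]=O`

The pair shown is made of two reactions of a single class: each time, from left to right as drawn, a cheletropic loss of sulfur dioxide from a 3-sulfolene to a diene.

Common to the chloro member and the fluoro member is the outline of the drawing: the left-hand side is one molecule, a five-membered ring that holds a sulfone sulfur, and the right-hand side is two molecules, an open-chain diene and sulfur dioxide. In both members, C7-S3 and C1-S3 are lost, and S3 on the right-hand side is bonded to its two oxygen atoms alone. C2-C8 drops to a single bond. C7-C2 rises to a double bond, and C8-C1 rises to a double bond. The one group that is changed stands on C2: chlorine in the chloro member, fluorine in the fluoro member. On each side, C2 is itself an atom whose bonds change. It stands next to C7, which is bonded to S3 on the left-hand side, and C8 lies between it and C1.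

What is compared throughout is the electronic reaction energy in the gas phase; both reaction energies are defined alike: the difference between the separate, relaxed molecules of the two sides, with the left-hand side subtracted; structures are not part of the comparison: reactants and products are those optimised at B3LYP-D3(BJ)/def2-SVP for both levels; lower means more negative or less positive, and a lower member is named only where the two differ by more than 1.0 kcal/mol.

The chloro member has a reaction energy of 0.2 kcal/mol at B3LYP/def2-SVP, the fluoro member one of -1.5 kcal/mol: a difference of 1.7 kcal/mol, and the fluoro member lies lower.

At B3LYP-D3(BJ)/def2-SVP the reaction energy of the chloro member is 8.1 kcal/mol and that of the fluoro member 6.2 kcal/mol: a difference of 1.9 kcal/mol, and the fluoro member lies lower.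

Run the fluoro member's reaction forwards and the chloro member's backwards, on paper: the energy of that exchange is the fluoro member's reaction energy less the chloro member's.

The chloro member's reaction energy shifts by +7.9 kcal/mol between B3LYP/def2-SVP and B3LYP-D3(BJ)/def2-SVP; the fluoro member's shifts by +7.7 kcal/mol; the difference reads -1.7 kcal/mol at B3LYP/def2-SVP and -1.9 kcal/mol at B3LYP-D3(BJ)/def2-SVP and so changes by 0.2 kcal/mol.

For 438 counted pairs from 294 reactions of the class, one reaction energy shifts by 7.8 kcal/mol and a pair's difference by 0.4 kcal/mol (median sizes); in eight pairs out of ten the difference changes by 1.1 kcal/mol at most; a lower member can be named at B3LYP/def2-SVP in 334 pairs: at B3LYP-D3(BJ)/def2-SVP the same member is lower in 312, the other in none, and the call is too close in 22; this pair was itself counted for the class.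

If a further pair from the class is to be judged, take the difference as it stands at B3LYP/def2-SVP and use that value at B3LYP-D3(BJ)/def2-SVP: eight pairs out of ten stay within 1.1 kcal/mol; the lower member stays the lower in 312 of 334 pairs that can be ranked; one reaction energy alone shifts by 7.8 kcal/mol in the median, at least double the 0.4 kcal/mol of a difference; what is measured is the change of level, not the error of either level.

This pair: a change of 0.2 kcal/mol in the difference, within the 1.1 kcal/mol that covers eight pairs in ten; the fluoro member stays the lower member, at B3LYP/def2-SVP and at B3LYP-D3(BJ)/def2-SVP.

How often such an estimate holds was counted on some computed cases of the class; for further cases it may hold less often.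

On the same geometries the more reliable ωB97M-V/def2-TZVP gives reaction energies of +17.2 kcal/mol for the chloro member and +15.6 kcal/mol for the fluoro member.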